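The reaction as drawn is `O=C[C:4]1=[CH:2][CH2:6][S:8][CH:7]=[CH:3]1>>O=C/[C:4]([CH:2]=[CH2:6])=[CH:3]/[CH:7]=[S:8]`. A formyl group sits on C4, and C4 is bonded to C2 and C3. C2 leads on to the saturated carbon C6, which carries two hydrogens. C3 leads on to C7, which carries one hydrogen. Sulfur, S8, stands between C6 and C7, and the formyl group is the only substituent on the ring. The step drawn here, read from left to right, is a six-electron ring opening of a 2H-thiopyran, in which the bond from sulfur to the saturated ring carbon breaks, to an open-chain thiocarbonyl compound with a cis middle double bond. Read off the drawing, S8-C6 breaks, C2-C4 and C3-C7 drop to single bonds, and C6-C2, C4-C3 and S8-C7 each rise to a double bond.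

From the structures one would expect the open chain to lie well above the ring. The forecaster reasoned that a carbon-sulfur pi bond was weak and a poor trade for the saturated link to sulfur. Conjugation along the new chain should help the product somewhat. The barrier should be that climb plus the intrinsic cost of the reorganisation, and it should sit somewhat above the reaction energy. The forecaster thought the formyl group would lower the saddle point a little.

For the numbers that come next, unless something else is named, barriers are counted from the reactant at its lowest located minimum and given in electronic energy, in the gas phase, at ωB97M-V/def2-TZVP//B3LYP-D3(BJ)/def2-SVP. The calculation reaches a 34.6 kcal/mol barrier at ωB97M-V/def2-TZVP//B3LYP-D3(BJ)/def2-SVP in the gas phase, in electronic energy, above the reactant at its lowest located minimum. The blind forecast of 30.0 kcal/mol for the barrier in electronic energy above the reactant at its lowest located minimum at ωB97M-V/def2-TZVP//B3LYP-D3(BJ)/def2-SVP in the gas phase lies 4.6 kcal/mol under the calculated value. Another starting point is available, and the path then has a 34.6 kcal/mol barrier at ωB97M-V/def2-TZVP//B3LYP-D3(BJ)/def2-SVP in the gas phase, in electronic energy, above the minimum at the reactant end of the path.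

The choice of level is the next question. Level after level on the same structures (the saddle point and the minima on both sides, from B3LYP-D3(BJ)/def2-SVP), the barrier in electronic energy above the reactant at its lowest located minimum in the gas phase reads 26.5 kcal/mol at B3LYP-D3(BJ)/def2-SVP, 26.3 kcal/mol at B3LYP-D3(BJ)/6-31G(d), 32.3 kcal/mol at M06-2X/6-311+G(d,p), 31.1 kcal/mol at PBE0-D3(BJ)/def2-SVP and 34.6 kcal/mol at ωB97M-V/def2-TZVP. Taking the geometry's own level as the reference, going from B3LYP-D3(BJ)/def2-SVP to B3LYP-D3(BJ)/6-31G(d)//B3LYP-D3(BJ)/def2-SVP, in electronic energy in the gas phase, moves the barrier, counted from the reactant at its lowest located minimum, by 0.2 kcal/mol: the two values count as about the same. On that reference, going from B3LYP-D3(BJ)/def2-SVP to M06-2X/6-311+G(d,p)//B3LYP-D3(BJ)/def2-SVP, in electronic energy in the gas phase, raises the barrier, counted from the reactant at its lowest located minimum, by 5.8 kcal/mol. Likewise, going from B3LYP-D3(BJ)/def2-SVP to PBE0-D3(BJ)/def2-SVP//B3LYP-D3(BJ)/def2-SVP, in electronic energy in the gas phase, raises the barrier, counted from the reactant at its lowest located minimum, by 4.6 kcal/mol.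

Solvent comes last. First, going from the gas phase to a conductor-like polarizable continuum model of acetonitrile at B3LYP-D3(BJ)/def2-SVP, in electronic energy, moves the barrier, counted from the reactant at its lowest located minimum, by 0.8 kcal/mol: the two values count as about the same, and going from the gas phase to the SMD (solvation model based on density) continuum model of acetonitrile at B3LYP-D3(BJ)/def2-SVP, in electronic energy, moves the barrier, counted from the reactant at its lowest located minimum, by 0.7 kcal/mol: the two values count as about the same. Then, going from the gas phase to a conductor-like polarizable continuum model of toluene at B3LYP-D3(BJ)/def2-SVP, in electronic energy, moves the barrier, counted from the reactant at its lowest located minimum, by 0.4 kcal/mol: the two values count as about the same, and going from the gas phase to the SMD (solvation model based on density) continuum model of toluene at B3LYP-D3(BJ)/def2-SVP, in electronic energy, moves the barrier, counted from the reactant at its lowest located minimum, by 0.3 kcal/mol: the two values count as about the same.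

The step leads to the open chain `C=C/C(C=O)=C\C=S`. The ring opening has a reaction energy of 23.2 kcal/mol at ωB97M-V/def2-TZVP//B3LYP-D3(BJ)/def2-SVP in the gas phase, in electronic energy, between the reactant and the product, each at its lowest located minimum. The blind forecast of 15.0 kcal/mol for the reaction energy in electronic energy between the reactant and the product, each at its lowest located minimum at ωB97M-V/def2-TZVP//B3LYP-D3(BJ)/def2-SVP in the gas phase lies 8.2 kcal/mol under the calculated value. The path spans a reaction energy of 30.6 kcal/mol at ωB97M-V/def2-TZVP//B3LYP-D3(BJ)/def2-SVP in the gas phase, in electronic energy, between the minima at the two ends of the path. The path also shows a reaction energy of 24.0 kcal/mol at B3LYP-D3(BJ)/def2-SVP in the gas phase, in electronic energy, between the minima at the two ends of the path.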